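What could the forecaster see, and what not? It had the drawn structures and the list of bonds that change, while every number of the calculation stayed hidden from it. The drawing shows this step: `Clc1ccc([C:5]#[N+:4][S-:2])cc1.C[CH:6]=[CH2:7]>>C[C@@H:6]1[S:2][N:4]=[C:5](c2ccc(Cl)cc2)[CH2:7]1`. The step drawn here, read from left to right, is a 1,3-dipolar cycloaddition of a nitrile sulfide to an alkene. Partner A is `[S-:2][N+:4]#[C:5]c1ccc(Cl)cc1`, which bears S2, N4 and C5, and partner B is `[CH2:7]=[CH:6]C`, which bears C6 and C7.

Start with what the drawing itself offers. In partner A, S2 is joined to N4, N4 is triple-bonded to C5, and C5 carries a benzene ring with chlorine in the para position. As drawn, S2 bears a formal negative charge and N4 a formal positive one. In partner B, C6 and C7 share the double bond, and the methyl group stands on C6. Two bonds form, C5-C7 and S2-C6. C7-C6 drops to a single bond, and C5-N4 drops to a double bond. The drawn product contains a ring of five atoms, with the methyl group on the ring carbon next to sulfur.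

The forecaster reasoned that nitrile sulfides are high-energy, weakly bound dipoles. It concluded that the step should be strongly exothermic and that the transition state should be early. The forecaster argued that sulfur is large and soft and bonds to the more substituted carbon. It expected S2-C6 to lag behind C5-C7 for that reason. The forecaster guessed a distance for each forming bond, with S2-C6 the longer of the two. The forecaster guessed a height as well for the barrier above the weakly bound complex.

What has to be known first? Where the atoms stand at the saddle point. The optimised structure has C5-C7 at 2.25 Å at the transition state. The forecast of 2.20 Å for C5-C7 is 0.05 Å shorter than the calculated value and counts as a hit. The sulfur side is a separate question, and here the calculation finds S2-C6 at 2.81 Å. The forecast of 2.55 Å for S2-C6 is 0.26 Å shorter than the calculated value. A length needs a yardstick. The finished ring supplies one, with C5-C7 at 1.52 Å at the product end of the path and S2-C6 at 1.87 Å.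

Distance is one measure, and bonding is another. Charges are IAO charges and bond orders are Wiberg bond orders in the IAO basis, at B3LYP-D3(BJ)/def2-SVP. How far has each new bond come? The saddle point shows a C5-C7 bond order of 0.28 at the transition state and an S2-C6 bond order of 0.23. The bonds already present in the partners speak as well, with a C5-N4 bond order of 2.11 and a C7-C6 bond order of 1.67. C5-C7 has made 28% of its change in bond order, and S2-C6 has made 24% of its change in bond order. The two forming bonds have made 26% of their change in bond order on average, with a synchronicity of 0.91 at the transition state. The blind forecast that the transition state would be early holds: this is an early transition state.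

Has charge crossed between the partners by this point? The calculation has a net charge of -0.01 e on partner A at the transition state and a net charge of 0.01 e on partner B at the transition state. And at the sulfur atom itself? Here the comparison sets S2 with a charge of -0.09 e at the reactant end of the path beside S2 with a charge of 0.01 e at the transition state.

Now the question turns to energy. Energies are given in electronic energy at ωB97M-V/def2-TZVP//B3LYP-D3(BJ)/def2-SVP in the gas phase, unless something else is named, and a barrier is counted from the complex of the two partners. What does it cost to bend each partner into its saddle-point shape? The electronic distortion energy of partner A at B3LYP-D3(BJ)/def2-SVP in the gas phase, 14.2 kcal/mol, is larger than that of partner B, 4.6 kcal/mol. What do the bent partners then receive from each other? The calculation finds an electronic interaction energy of -14.1 kcal/mol between the two distorted partners at the transition state at B3LYP-D3(BJ)/def2-SVP in the gas phase. Do these three terms reach a barrier from the separated molecules? The 14.2 kcal/mol of electronic energy to distort partner A, the 4.6 kcal/mol of electronic energy to distort partner B and the electronic interaction energy of -14.1 kcal/mol between them add up to the barrier of 4.7 kcal/mol in electronic energy above the separated molecules at B3LYP-D3(BJ)/def2-SVP in the gas phase.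

Which pairing of frontier orbitals stands nearer in energy? Partner A brings the HOMO of partner A at -5.8 eV at B3LYP-D3(BJ)/def2-SVP and the LUMO of partner A at -2.1 eV at B3LYP-D3(BJ)/def2-SVP. Partner B brings the HOMO of partner B at -7.0 eV at B3LYP-D3(BJ)/def2-SVP and the LUMO of partner B at 0.4 eV at B3LYP-D3(BJ)/def2-SVP. The gap from the HOMO of partner A to the LUMO of partner B at B3LYP-D3(BJ)/def2-SVP, 6.3 eV, is larger than the gap from the HOMO of partner B to the LUMO of partner A at B3LYP-D3(BJ)/def2-SVP, 4.9 eV.

Is there any intermediate to reckon with between the two ends? The path has a single stage. What lies at its far end? The ring, with a reaction energy of -48.3 kcal/mol in electronic energy between the minima at the two ends of the path at ωB97M-V/def2-TZVP//B3LYP-D3(BJ)/def2-SVP in the gas phase.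

One quantity remains to be checked, the height of the climb itself. For the step as a whole, the calculation gives a 14.3 kcal/mol barrier in electronic energy above the complex of the two partners at ωB97M-V/def2-TZVP//B3LYP-D3(BJ)/def2-SVP in the gas phase. The blind forecast of 11.0 kcal/mol for the barrier in electronic energy above the complex of the two partners at ωB97M-V/def2-TZVP//B3LYP-D3(BJ)/def2-SVP in the gas phase lies 3.3 kcal/mol under the calculated value.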